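`C/[N:8]=[N+:5](\C)[N-:7]C(=O)C(F)(F)F.CC(=O)[C:1]#[CH:3]`

The reacting atoms form a ring of five: N8, N5 and N7 from one partner, C3 and C1 from the other. Here is the step as drawn: `C/[N:8]=[N+:5](\C)[N-:7]C(=O)C(F)(F)F.CC(=O)[C:1]#[CH:3]>>CC(=O)[C:1]1=[CH:3][N:8](C)[N:5](C)[N:7]1C(=O)C(F)(F)F`. The step drawn here, read from left to right, is a 1,3-dipolar cycloaddition of an azimine to an alkyne.

Let us walk round that ring on the board. N8 carries a methyl group and is drawn with a double bond to N5. N5 carries the second methyl group and a formal positive charge. N7 carries a formal negative charge and the trifluoroacetyl group. On the other partner, C3 is the terminal alkyne carbon with its hydrogen, and C1 carries the acetyl group.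

Now the bonds. Two bonds form to close the ring: N8-C3 and N7-C1. N8-N5 drops to a single bond. C3-C1 is drawn as a triple bond on the left of the arrow and as a double bond on the right. N5-N7 is drawn single on both sides, and we leave it at that. The product as drawn is a five-membered ring of three nitrogens and two carbons, and the formal charges of the left side are gone from it.

That leaves questions for us to put on the board. Where along the path does the transition state lie? How high does it stand? And how much of the two new bonds is there at that point?

We need two conventions in place. Bond orders are Wiberg bond orders in the IAO basis and charges are IAO charges. Energies are given in electronic energy at B3LYP-D3(BJ)/def2-SVP in the gas phase, unless something else is named, and a barrier is counted from the complex of the two partners.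

We write two distances on the board, the gap between N8 and C3 and the gap between N7 and C1, each with its bond order. 3% into the stretch of the path in which the bonds change, the electronic energy at B3LYP-D3(BJ)/def2-SVP in the gas phase stands at 7.0 kcal/mol above the complex of the two partners; N8-C3 is 2.45 Å long (bond order 0.09), N7-C1 is 2.69 Å long (0.05).

Next we turn to the shape of the whole path. The path has a single stage. And the transition state, where do we place it? Judged by how far the bond changes have come, the transition state is early.

How high is that top? The calculation finds a barrier in electronic energy above the complex of the two partners at B3LYP-D3(BJ)/def2-SVP in the gas phase that comes to 13.9 kcal/mol. Right beside it stands a barrier in electronic energy above the complex of the two partners at ωB97M-V/def2-TZVP//B3LYP-D3(BJ)/def2-SVP in the gas phase that comes to 17.4 kcal/mol.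

Now we look at the atoms at the top itself, with the same two gaps in front of us, the one between N8 and C3 and the one between N7 and C1. 37% into the stretch of the path in which the bonds change, the electronic energy at B3LYP-D3(BJ)/def2-SVP in the gas phase stands at 13.9 kcal/mol above the complex of the two partners; N8-C3 is 1.97 Å long (bond order 0.43), N7-C1 is 2.35 Å long (0.22). At 37% of that stretch the path is not yet at its end: the energy there lies 68.6 kcal/mol above the minimum at the product end of the path. Over the step as a whole we have a reaction energy in electronic energy between the minima at the two ends of the path at B3LYP-D3(BJ)/def2-SVP in the gas phase that comes to -54.7 kcal/mol.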